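Look at what sits on the reacting atoms in `FC(F)(F)c1cccc(-c2cccc[c:5]2[N+:8]#[C-:4])c1>>FC(F)(F)c1cccc(-c2cccc[c:5]2[C:4]#[N:8])c1`. Ring carbon C5 carries N8, and N8 is triple-bonded to the terminal atom C4; N8 bears the formal plus charge and C4 the formal minus. The ring neighbour of C5 carries a second benzene ring, and that ring bears a trifluoromethyl group at a meta position.

What has to change? C5-N8 breaks and C5-C4 forms, while C4 and N8 stay joined to each other. As drawn, from left to right, this step is a rearrangement of an isocyanide to a nitrile.

What height should the climb have? The forecaster pictured C5 passing through a bridged geometry, partly bonded to both ends of the triple-bonded unit. The forecaster thought that the isocyanide carbon would lose its carbenoid character only gradually. The ring should ease the passage a little by stabilising the partial positive character on C5. The trifluoromethyl group on the distal ring should raise the climb slightly. The forecaster expected a barrier somewhat below that of a simple alkyl isocyanide.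

And the balance of the whole step? The forecaster expected the nitrile to lie below the isocyanide. The forecaster reasoned that a carbon-carbon bond to the ring would replace a weaker carbon-nitrogen bond. It reasoned that the zwitterionic character of the isocyanide would vanish. The distal ring should change this balance only a little.

How high is the saddle point in the calculation? Energies are given in electronic energy at ωB97M-V/def2-TZVP//B3LYP-D3(BJ)/def2-SVP in the gas phase, unless something else is named, and a barrier is counted from the reactant at its lowest located minimum. The climb comes out as a 37.2 kcal/mol barrier in electronic energy above the reactant at its lowest located minimum at ωB97M-V/def2-TZVP//B3LYP-D3(BJ)/def2-SVP in the gas phase. The blind forecast of 38.0 kcal/mol for the barrier in electronic energy above the reactant at its lowest located minimum at ωB97M-V/def2-TZVP//B3LYP-D3(BJ)/def2-SVP in the gas phase was 0.8 kcal/mol too high, which counts as a hit.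

What separates the two sides of the step? The step as a whole carries a -20.0 kcal/mol reaction energy in electronic energy between the separate, relaxed molecules of the two sides at ωB97M-V/def2-TZVP//B3LYP-D3(BJ)/def2-SVP in the gas phase. On this quantity, the blind forecast of -23.0 kcal/mol for the reaction energy in electronic energy between the separate, relaxed molecules of the two sides at ωB97M-V/def2-TZVP//B3LYP-D3(BJ)/def2-SVP in the gas phase was 3.0 kcal/mol too low.

Does the height of that same saddle point change with the level? The barrier in electronic energy above the reactant at its lowest located minimum in the gas phase, always with the saddle point and the minima on both sides as optimised at B3LYP-D3(BJ)/def2-SVP, comes to 42.2 kcal/mol at B3LYP-D3(BJ)/def2-SVP, 38.2 kcal/mol at M06-2X/def2-TZVP, 38.4 kcal/mol at ωB97X-D/6-311+G(d,p), 39.1 kcal/mol at ωB97X-D/def2-TZVP and 37.2 kcal/mol at ωB97M-V/def2-TZVP. Set against the geometry's own level, in electronic energy in the gas phase, the change from B3LYP-D3(BJ)/def2-SVP to M06-2X/def2-TZVP//B3LYP-D3(BJ)/def2-SVP lowers the barrier, counted from the reactant at its lowest located minimum, by 4.0 kcal/mol. Likewise, in electronic energy in the gas phase, the change from B3LYP-D3(BJ)/def2-SVP to ωB97X-D/6-311+G(d,p)//B3LYP-D3(BJ)/def2-SVP lowers the barrier, counted from the reactant at its lowest located minimum, by 3.7 kcal/mol. Alongside them, in electronic energy in the gas phase, the change from B3LYP-D3(BJ)/def2-SVP to ωB97X-D/def2-TZVP//B3LYP-D3(BJ)/def2-SVP lowers the barrier, counted from the reactant at its lowest located minimum, by 3.1 kcal/mol.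

Does a surrounding continuum move the barrier? Going from the gas phase to a conductor-like polarizable continuum model of acetonitrile at B3LYP-D3(BJ)/def2-SVP, in electronic energy, moves the barrier, counted from the reactant at its lowest located minimum, by 0.6 kcal/mol, which counts as about the same. Next to it, going from the gas phase to the SMD (solvation model based on density) continuum model of acetonitrile at B3LYP-D3(BJ)/def2-SVP, in electronic energy, moves the barrier, counted from the reactant at its lowest located minimum, by 0.0 kcal/mol, which counts as about the same. For the second solvent, going from the gas phase to a conductor-like polarizable continuum model of toluene at B3LYP-D3(BJ)/def2-SVP, in electronic energy, moves the barrier, counted from the reactant at its lowest located minimum, by 0.4 kcal/mol, which counts as about the same. Beside that, going from the gas phase to the SMD (solvation model based on density) continuum model of toluene at B3LYP-D3(BJ)/def2-SVP, in electronic energy, moves the barrier, counted from the reactant at its lowest located minimum, by 0.0 kcal/mol, which counts as about the same.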